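In `[CH:5]#[N+:6][NH-:8].O=[N+]([O-])c1ccc([C:2]#[CH:7])cc1>>O=[N+]([O-])c1ccc(-[c:2]2[nH:8][n:6][cH:5][cH:7]2)cc1` the bonds to be made are C5-C7 and N8-C2, while C5-N6 and C7-C2, each drawn as a triple bond, drop to double bonds. As drawn, from left to right, this step is a 1,3-dipolar cycloaddition of a nitrile imine to an alkyne. The nitrile imine `[CH:5]#[N+:6][NH-:8]` is a chain of three heavy atoms: C5, N6 and N8. C5 is its carbon end; it carries one hydrogen and is triple-bonded to N6. N6 is the middle atom, with a formal positive charge and no substituent, and it is singly bonded to N8. N8 is the nitrogen end, with one hydrogen and a formal negative charge. The molecule carries no other group, and its net charge is zero. The alkyne `[CH:7]#[C:2]c1ccc([N+](=O)[O-])cc1` has its triple bond between C7 and C2. C7 is the terminal carbon and carries one hydrogen. C2 carries a benzene ring, and that ring bears a nitro group para to the alkyne. No bond between the labelled atoms breaks outright. The pairing as drawn joins the carbon end of the chain to the terminal alkyne carbon, C5 to C7, and the nitrogen end to the aryl-bearing carbon, N8 to C2. At the saddle point the reacting atoms C5, N6, N8, C2 and C7 form a ring of five atoms. The product `O=[N+]([O-])c1ccc(-[c:2]2[cH:7][cH:5][n:6][nH:8]2)cc1` holds a new five-membered ring of two nitrogens and three carbons, closed by C5-C7 and N8-C2. The formal charges on N6 and N8 are gone, and C5, C7 and N8 each bear one hydrogen, while C2 bears the nitrophenyl group. Barriers from the separated molecules, in electronic energy, in the gas phase, on geometries optimised at B3LYP-D3(BJ)/def2-SVP. From B3LYP-D3(BJ)/def2-SVP to B3LYP-D3(BJ)/def2-TZVP this step's barrier goes from 4.0 kcal/mol to 6.1 kcal/mol: by +2.1 kcal/mol. That move has a median of +2.5 kcal/mol in its class (103 steps computed alike) and runs from +2.0 kcal/mol to +3.6 kcal/mol in eight of ten: this step lies inside that span. Add the class's median to a barrier at B3LYP-D3(BJ)/def2-SVP: in eight of ten or more of these steps the sum lay within 1.1 kcal/mol of the barrier at B3LYP-D3(BJ)/def2-TZVP; on a next step of the class allow for as much. For this step too the sum came within the allowance: 6.5 kcal/mol, 0.4 kcal/mol from its barrier at B3LYP-D3(BJ)/def2-TZVP; without the median added the miss is 2.1 kcal/mol; this step is one of the 103 steps counted.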